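An azide group and a trimethylsilyl group sit side by side on a pyridine ring in the starting material of this step: `C[Si](C)(C)c1ccc[n:7][c:6]1[N:9]=[N+:1]=[N-:8]>>C[Si](C)(C)c1ccc[n:7]2[c:6]1[n:9][n:1][n:8]2`. I read the ring from its nitrogen. N7 is the ring nitrogen, and it carries no substituent. C6 is its neighbour and carries the azide through N9. The ring carbon on the other side of C6 carries the silicon, which in turn bears three methyl groups. The remaining three ring carbons each carry a hydrogen. The azide chain runs N9, N1, N8, with a formal plus charge on N1 and a formal minus charge on N8. N8 is the open end of the chain and bears nothing else.

The product is `C[Si](C)(C)c1ccc[n:7]2[n:8][n:1][n:9][c:6]12`. It is a fused system of a six-membered ring and a five-membered ring, and the five-membered ring holds four nitrogens and one carbon. The two rings share N7 and C6.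

As drawn, from left to right, this step is an azide-tetrazole ring closure.

The two drawings tell me what has to change. N8 bonds to N7, and the new bond N7-N8 forms. That closes a ring through N7, C6, N9, N1 and N8, and the atoms of the side chain become ring atoms. Nothing leaves the molecule, and no bond is drawn as breaking, so reactant and product are isomers. C6-N9, a single bond in the reactant, gains double-bond character. N1-N8 is drawn as a double bond in the reactant, and its computed bond order goes down across the step. N7 starts with two bonds in the ring and ends with three, to C6, to N8 and to its ring carbon bearing hydrogen. The formal charges on N1 and N8 are gone in the product as drawn. The trimethylsilyl group stays on its carbon beside C6, with its own bonds untouched in the drawing. The change as drawn comes down to one new bond and one new ring, with the same atoms on both sides.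

Energies are electronic, at B3LYP-D3(BJ)/def2-SVP in the gas phase, counted from the minimum at the reactant end of the path; how far a bond has come means the share made of its change in Wiberg bond order between the path's two ends. This step's barrier is 19.0 kcal/mol and its reaction energy -1.1 kcal/mol. The saddle point in numbers: N7-N8 2.01 Å (bond order 0.42). 34%: so far the forming bond has come at the saddle point; over 382 steps of the class, computed alike, the median is 36%, and the middle eight tenths run from 23% to 39%: this step lies inside that span. Halved at the median of their reaction energies, +0.9 kcal/mol, these steps show a median of 25% at the saddle points of the half with the lower reaction energies and of 38% in the other half: in this class the bonds have come less far at the saddle points of the steps with the lower reaction energies; this step is of the half with the lower reaction energies. Taken class by class, 87 classes computed alike: the classes' saddle points lie at a median of 27% in the third with the most downhill median reaction energies (-107.9 kcal/mol to -31.5 kcal/mol), 39% in the middle third, 51% in the third at the uphill end (-9.5 kcal/mol to +39.7 kcal/mol); this step's class, at +0.9 kcal/mol, belongs to the last third; for related steps textbooks know this direction, the more downhill the earlier the saddle point, as the Hammond postulate. A next step of this step's class has 13 points to allow for around the class's median: eight of ten or more of its steps keep within that; less far the lower that next step's reaction energy. At the more reliable ωB97M-V/def2-TZVP the median reaction energy for this step's class would be about -5 kcal/mol in place of +0.9 kcal/mol, so over half of the steps counted for it are downhill, not uphill.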